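Start with the groups around the reacting atoms in the reaction as drawn: `O=c1o[c:7](C(F)(F)F)[cH:4][cH:8][cH:9]1.OC[C:1]#[CH:5]>>O=C1O[C@:7]2(C(F)(F)F)[CH:4]=[CH:8][C@H:9]1[C:1](CO)=[CH:5]2`. The step drawn here, read from left to right, is a Diels-Alder reaction of a 2-pyrone with an alkyne.

The pyrone is a six-membered ring of five carbons and one oxygen. C7 stands next to the ring oxygen and carries the trifluoromethyl group, and it bears no hydrogen. C9 bears one hydrogen and stands next to the carbonyl carbon of the ring. Between these two reacting carbons lie C4 and C8, each with one hydrogen. Written with localised bonds, C4-C7 and C9-C8 are the double bonds of the ring, and C8-C4 is the single bond that joins them. On the other side of the ring, the carbonyl carbon and the ring oxygen link C9 to C7 as an ester group.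

The second molecule is a small alkyne with an alcohol at one end. C1 carries the hydroxymethyl group, C5 is the terminal carbon with one hydrogen, and C1-C5 is the triple bond.

Two bonds form. C9-C1 joins the ring carbon beside the carbonyl to the alkyne carbon with the hydroxymethyl group. C7-C5 joins the ring carbon with the trifluoromethyl group to the terminal alkyne carbon. C4-C7 drops to a single bond, C9-C8 drops to a single bond, and C8-C4 rises to a double bond. C1-C5 is a double bond in the product.

The product holds a new six-membered carbon ring with two double bonds, and the ester group spans that ring as a bridge. C7 and C9 are the two bridgehead carbons, each drawn with defined stereochemistry.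

In this class two molecules meet at the saddle point; level, geometries and harmonic frequencies: B3LYP-D3(BJ)/def2-SVP, gas phase; both barriers count from the separated molecules. Added here is the change in zero-point energy, the energy that a molecule's vibrations keep even at absolute zero. The barrier goes from 15.8 kcal/mol in electronic energy to 16.5 kcal/mol with zero-point energy: by +0.7 kcal/mol. 157 reactions of the class are counted: their median correction is +0.7 kcal/mol, and four of five run from +0.5 kcal/mol to +1.0 kcal/mol. Among these reactions a correction of +0.7 kcal/mol brought the electronic barrier to the one with zero-point energy, within a margin of 0.3 kcal/mol, in at least four cases in five. 15.8 kcal/mol plus 0.7 kcal/mol makes 16.5 kcal/mol; computed: 16.5 kcal/mol; the gap, 0.0 kcal/mol, lies inside the margin.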